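`C/[N:8]=[CH:3]/[O:4][C:9](=O)c1cccc(Cl)c1`

The bonds to be made and broken, N8-C9 and O4-C9, are read off the labelled reaction `C/[N:8]=[CH:3]/[O:4][C:9](=O)c1cccc(Cl)c1>>C[N:8]([CH:3]=[O:4])[C:9](=O)c1cccc(Cl)c1`. The step drawn here, read from left to right, is a Mumm rearrangement. Reactant and product are isomers. The reactant is an acyl imidate with a carbon-nitrogen double bond, C3-N8, and O4 links C3 to the acyl carbon C9. N8 is the imine nitrogen and bears a methyl group, and the drawing places that methyl group and O4 on opposite sides of C3-N8. C9 carries a carbonyl oxygen and a benzene ring with a chlorine atom meta to it. The reacting atoms form a chain in the reactant, running from N8 through C3 and O4 to C9, and the new bond links the two ends of that chain. The product is an imide: N8 is bonded to both carbonyl carbons, C3 and C9, and to the methyl carbon. N8-C9 is the new bond on the product side, and it joins the imine nitrogen to the acyl carbon. O4-C9 breaks, which leaves O4 bonded to C3 alone. C3-O4 rises to a double bond, and O4 becomes the oxygen of a formyl group. C3-N8 drops to a single bond. Geometries, harmonic frequencies and energies are all computed at B3LYP-D3(BJ)/def2-SVP in the gas phase; throughout this class one molecule becomes another; both reaction energies are differences between the reactant and the product, each at its lowest located minimum, product side less reactant side. A correction of +0.8 kcal/mol leads from this step's reaction energy of -19.3 kcal/mol in electronic energy to -18.5 kcal/mol with zero-point energy. Zero-point energy is what vibrations hold even at absolute zero; no molecule is gained or lost here, so the correction reflects stiffer or softer vibrations, not more or fewer of them. Whatever the class, over 14,077 computed steps in which one molecule becomes another, the largest with 26 non-hydrogen atoms, the median correction is 0.0 kcal/mol, four in five from -0.9 kcal/mol to +1.8 kcal/mol; where no class is known, nothing is added to the electronic reaction energy; keep a margin of 1.8 kcal/mol. The 147 steps counted for this class have their median correction at +0.9 kcal/mol, and four in five of the corrections lie between +0.4 kcal/mol and +1.1 kcal/mol; this step's own correction lies inside that range. The reaction energy with zero-point energy of a further step of this class is estimated by its electronic reaction energy plus 0.9 kcal/mol, the margin being 0.5 kcal/mol (how far that range reaches from its median); neither margin says how accurate a reaction energy is at this level: each measures the spread of the correction. This step by the coarser rule: -19.3 kcal/mol unchanged, against -18.5 kcal/mol from the calculation, a gap of 0.8 kcal/mol, inside that rule's margin of 1.8 kcal/mol. With the class's median instead, -19.3 kcal/mol plus 0.9 kcal/mol makes -18.4 kcal/mol, 0.1 kcal/mol away from the computed -18.5 kcal/mol, inside the class's margin of 0.5 kcal/mol; the nearer estimate is the class's.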